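The step is drawn as `Cl[c:7]1nc[cH:6][n:3][n:5]1.COc1ccccc1C[C:9]#[CH:2]>>COc1ccccc1C[c:9]1[cH:6]cn[c:7](Cl)[cH:2]1.[N:3]#[N:5]`. Partner A is `Cl[c:7]1nc[cH:6][n:3][n:5]1`, which bears N3, N5, C6 and C7, and partner B is `[CH:2]#[C:9]Cc1ccccc1OC`, which bears C2 and C9. In partner A, C7 carries the chlorine and is bonded to N5, while C6 carries a hydrogen and is bonded to N3; N3 and N5 are bonded to each other. In partner B, C2 is the alkyne end with a hydrogen, and C9 carries a methylene group linked to a benzene ring with a methoxy group. The step drawn here, read from left to right, is a Diels-Alder reaction of a triazine or pyridazine with an alkyne in which dinitrogen leaves in the same kinetic step. From the saddle point the path followed at this level leads down to the aromatic ring and dinitrogen; at the bicyclic adduct's geometry, far below the saddle point, it crosses a nearly flat shelf, falling only a little, without stopping at a minimum: on this path cycloaddition and loss of dinitrogen are one step. Two bonds form, C7-C2 and C6-C9, and two break, C7-N5 and N3-C6. N3 and N5 leave as dinitrogen. The new ring retains the chlorine on C7, now bonded to C2 and to the remaining ring nitrogen, and the methylene group on C9, now bonded to C6. The two alkyne ends bear different groups, and so do the two ring carbons: does one new bond run ahead of the other? And how do the breaking bonds keep pace with the forming ones?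

The optimised saddle point has 2.13 Å for C7-C2 and 2.18 Å for C6-C9 and 1.38 Å for C7-N5 and 1.38 Å for N3-C6 at the transition state. The two ring bonds started from a C7-N5 distance of 1.33 Å at the reactant end of the path and an N3-C6 distance of 1.33 Å. By bond order is meant the Wiberg bond order in the IAO basis, by charge the IAO charge, at B3LYP-D3(BJ)/def2-SVP. How far has each new bond come? C7-C2 and C6-C9 are about equally far along at the transition state. In figures, C7-C2 has covered 26% of the way to its product bond order at the transition state, and C6-C9 has covered 24% of the way to its product bond order. Along the path C7-C2 and C6-C9 change together. What of the bonds that break? C7-N5 has covered 16% of the way to its product bond order at the transition state, and N3-C6 has covered 16% of the way to its product bond order. Along the path C7-N5 and N3-C6 change together. How do the two pairs relate? Along the path C7-N5 lags behind C7-C2, and along the path C6-C9 changes before N3-C6. Where, then, does the saddle point lie between the two ends? The four forming and breaking bonds have made 21% of their change in bond order on average at the transition state, and the transition state is early.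

Which partner gives electrons on the way there? Partner B has given up 0.11 e of charge at the transition state, and partner A has taken up 0.11 e of charge at the transition state. For the frontier orbitals, the gap from the HOMO of partner A to the LUMO of partner B at B3LYP-D3(BJ)/def2-SVP, 6.7 eV, is larger than the gap from the HOMO of partner B to the LUMO of partner A at B3LYP-D3(BJ)/def2-SVP, 3.5 eV.

How high is the barrier? Here the level is ωB97M-V/def2-TZVP//B3LYP-D3(BJ)/def2-SVP in the gas phase, energies are told in electronic energy and a barrier is measured from the complex of the two partners, save where something else is named. The calculation gives a barrier that comes to 31.0 kcal/mol in electronic energy above the complex of the two partners at ωB97M-V/def2-TZVP//B3LYP-D3(BJ)/def2-SVP in the gas phase. What does it cost to bend each partner into its saddle-point shape? The electronic distortion energy of partner A at B3LYP-D3(BJ)/def2-SVP in the gas phase, 23.6 kcal/mol, is larger than that of partner B, 14.2 kcal/mol. Set against the attraction between the partners, the 23.6 kcal/mol of electronic energy to distort partner A, the 14.2 kcal/mol of electronic energy to distort partner B and the electronic interaction energy of -21.5 kcal/mol between them add up to the barrier of 16.3 kcal/mol in electronic energy above the separated molecules at B3LYP-D3(BJ)/def2-SVP in the gas phase. Where does the step end? Its path closes with a reaction energy that comes to -97.3 kcal/mol in electronic energy between the minima at the two ends of the path at ωB97M-V/def2-TZVP//B3LYP-D3(BJ)/def2-SVP in the gas phase.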